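`C[C:7]#[N+:2][N-:5][C:6](C(F)(F)F)=[CH2:3]`

A methyl group sits on C7 and a trifluoromethyl group on C6 of the reactant in `C[C:7]#[N+:2][N-:5][C:6](C(F)(F)F)=[CH2:3]>>C[C:7]1=[N:2][N:5]=[C:6](C(F)(F)F)[CH2:3]1`. The step drawn here, read from left to right, is a 1,5-electrocyclisation of an N-vinyl nitrile imine. The reactant is an open chain whose reacting atoms run C7, N2, N5, C6, C3. C7 carries the methyl group and a triple bond to N2, and it bears no hydrogen. N2 has the formal positive charge and N5 the formal negative charge, so the two charged nitrogens stand side by side, joined by a single bond. N5 has a single bond to C6 and bears no hydrogen. C6 carries the trifluoromethyl group, with its three fluorines, and a double bond to C3. C3 is a terminal methylene carbon with two hydrogens. The two ends of the chain are therefore C7 and C3. C7-C3 forms and joins these two ends. C6-C3 drops to a single bond. N5-C6 rises to a double bond. C7-N2, a triple bond as drawn in the reactant, is drawn as a double bond in the product. N5-N2 is drawn as a single bond on both sides. No bond breaks and no hydrogen moves in this step. The product is neutral as drawn, with no formal charge on either nitrogen. Its new five-membered ring holds both nitrogens and three carbons: C7 bears the methyl group, C6 bears the trifluoromethyl group, and C3 is now a ring methylene group between them. Geometries from B3LYP-D3(BJ)/def2-SVP; on them electronic energies in the gas phase, barriers from the reactant at its lowest located minimum. The barrier of this step: 21.4 kcal/mol at B3LYP/def2-SVP; 20.1 kcal/mol at B3LYP-D3(BJ)/def2-SVP; the move, -1.3 kcal/mol. Of its class 52 steps are computed alike: for them that move has a median of -1.8 kcal/mol, and eight of ten lie between -2.0 kcal/mol and -1.2 kcal/mol: this step lies inside that span. Add the class's median to a barrier at B3LYP/def2-SVP: in eight of ten or more of these steps the sum lay within 0.6 kcal/mol of the barrier at B3LYP-D3(BJ)/def2-SVP; on a next step of the class allow for as much. On this step itself 21.4 kcal/mol with the median added gives 19.6 kcal/mol, 0.5 kcal/mol from the 20.1 kcal/mol at B3LYP-D3(BJ)/def2-SVP: within that allowance; with nothing added the two barriers lie 1.3 kcal/mol apart; this step is one of the 52 steps counted.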